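Let us begin with the bonds that have to be made and broken, and you can read them off this reaction: `Fc1c(F)c(F)c([C:2]([CH:4]=[C:10]=[O:7])=[O:1])c(F)c1F.C[C:3]#[CH:9]>>C[c:3]1[c:10](=[O:7])[cH:4][c:2](-c2c(F)c(F)c(F)c(F)c2F)[o:1][cH:9]1`. As drawn, from left to right, this step is a [4+2] cycloaddition of an alpha-oxoketene with an alkyne to a 4H-pyran-4-one.

What has to be made? Two new bonds. O1-C9 forms between the carbonyl oxygen of the ketone and the alkyne carbon that carries a hydrogen. C10-C3 forms between the ketene carbon and the alkyne carbon that carries the methyl group.

And what has to be broken? As drawn, no bond breaks outright. Drawn bonds change their order instead. O1-C2 drops to a single bond, and C4-C10 drops to a single bond. C2-C4 rises to a double bond. C9-C3, the triple bond of the alkyne, drops to a double bond. The oxygen O7 stays on C10, and you see it drawn as a carbonyl oxygen on both sides of the arrow.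

Which molecules carry these atoms? On the left you have the alpha-oxoketene `[O:7]=[C:10]=[CH:4][C:2](=[O:1])c1c(F)c(F)c(F)c(F)c1F`, and you can walk along its chain from O1 through C2 and C4 to C10 and on to O7. Beside it stands propyne, `[CH:9]#[C:3]C`, with its two alkyne carbons C3 and C9. On the right you have the product `C[c:3]1[cH:9][o:1][c:2](-c2c(F)c(F)c(F)c(F)c2F)[cH:4][c:10]1=[O:7]`. Its six-membered ring runs O1, C2, C4, C10, C3, C9 and back to O1. Four of those ring atoms come from the ketene, and two come from propyne.

What sits on the reacting atoms? C2 bears a benzene ring with five fluorine atoms on it, joined directly through a carbon-carbon bond. C4 lies between C2 and C10 and bears one hydrogen. C10 bears O7 and nothing else beyond its neighbour C4. On the alkyne, C3 bears the methyl group and C9 bears a hydrogen. Now look at the product: the methyl group stands next to the carbonyl carbon C10, and the fluorinated benzene ring stands next to the ring oxygen O1.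

A path was followed from the saddle point of this step down to both ends. How far along that path does the saddle point lie, and where does this step stand among its like?

How far a bond has come means the share that it has made of its change in Wiberg bond order between the path's two ends; energies are electronic, at B3LYP-D3(BJ)/def2-SVP, in the gas phase, counted from the complex of the two partners. This step's barrier is 20.4 kcal/mol and its reaction energy -58.1 kcal/mol. The saddle point in numbers: O1-C9 2.20 Å (bond order 0.19) and C10-C3 2.08 Å (bond order 0.35). There the two forming bonds have come 25% of their way on the mean; in its class, 102 steps computed alike, the median is 24% and eight of ten lie between 15% and 27%: this step lies inside that span. Of these steps the half with a reaction energy of -58.8 kcal/mol or under has its saddle points at a median of 21%, the other half at 26%: in this class the bonds have come less far at the saddle points of the more downhill steps; this step is of the less downhill half. Over 116 classes computed alike the classes' saddle points lie at a median of 27% in the most downhill third of the classes, by their median reaction energies (-107.7 kcal/mol to -31.9 kcal/mol), of 40% in the middle third and of 51% in the third at the uphill end (-6.0 kcal/mol to +37.8 kcal/mol); this step's class, at -58.8 kcal/mol, stands in the first third; for related steps textbooks know this direction, the more downhill the earlier the saddle point, as the Hammond postulate. Over the steps of this step's class the bond in O1-C9's place is the further along at the saddle point in 0 of every 100, the one in C10-C3's place in 81; in 19 the two are level or no call can be made; in this step C10-C3 is the further along. Within 9 points of the median of this step's class: there lie eight of ten or more of its steps, and so much a next step of the class has to allow for; less far the more downhill that next step is.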